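`C[C:3](/[CH:2]=[N:5]/c1ccc(-c2ccncc2)cc1)=[N+:4]=[N-:1]`

Question: what are the two molecules of this step, which bonds between labelled atoms are new on the product side, which are gone, and what sits at the reacting atoms?

A methyl group sits on C3 and an aryl group on N5 in the reaction as drawn, `C[C:3](/[CH:2]=[N:5]/c1ccc(-c2ccncc2)cc1)=[N+:4]=[N-:1]>>C[c:3]1[cH:2][n:5](-c2ccc(-c3ccncc3)cc2)[n:1][n:4]1`. As drawn, from left to right, this step is a ring closure of an alpha-diazoimine to a 1,2,3-triazole.

The left-hand molecule, `C[C:3](/[CH:2]=[N:5]/c1ccc(-c2ccncc2)cc1)=[N+:4]=[N-:1]`, is an open chain at its reacting atoms. C3 is the carbon of the diazo group, whose middle nitrogen N4 bears a formal positive charge and whose end nitrogen N1 bears a formal negative charge. C2 links C3 to the imine: it bears one hydrogen and a double bond to N5. The aryl group is a benzene ring with a pyridine ring at the position para to N5, joined there through the pyridine carbon opposite its nitrogen.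

The right-hand molecule, `C[c:3]1[cH:2][n:5](-c2ccc(-c3ccncc3)cc2)[n:1][n:4]1`, has no formal charges and contains a five-membered ring. Its ring atoms, in order, are C3, C2, N5, N1 and N4. N1 bears no substituent on either side of the arrow. No bond is gone. N5-N1 forms: this is the one new bond, and it joins the end nitrogen of the diazo group to the imine nitrogen. In the product drawn with alternating bonds, C2-C3 rises to a double bond, and N5-C2 and C3-N4 each drop to a single bond.

All energies are electronic energies in the gas phase; a reaction energy is the difference between the minima at the two ends of the path; the geometries come from B3LYP-D3(BJ)/def2-SVP and stay the same at both levels. From M06-2X/def2-TZVP to ωB97M-V/def2-TZVP this step's reaction energy goes from -23.0 kcal/mol to -25.5 kcal/mol: the reaction energy shifts by -2.5 kcal/mol. Among the 38 steps counted for this class, the shift has its median at -2.5 kcal/mol; -2.6 kcal/mol to -2.3 kcal/mol holds eight of ten; this step, one of those counted, lies inside that span. For a further step of this class, the reaction energy at ωB97M-V/def2-TZVP is estimated as the one at M06-2X/def2-TZVP less 2.5 kcal/mol; 0.2 kcal/mol is the margin, that span's farthest reach from its median; such a margin covers the move from one level to the other and says nothing of the error left at the second. Worked on this step, -23.0 kcal/mol less 2.5 kcal/mol makes -25.5 kcal/mol: the value at ωB97M-V/def2-TZVP, to the tenth.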